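`CCC(=O)[C:9](=[O:7])[C@@H:4](C)[Si:5](C)(C)C`

Study notes on the silyl step. Si5-O7 has to form and Si5-C4 has to break: one new bond, one lost. The reaction as drawn: `CCC(=O)[C:9](=[O:7])[C@@H:4](C)[Si:5](C)(C)C>>CCC(=O)/[C:9]([O:7][Si:5](C)(C)C)=[CH:4]\C`

As drawn, from left to right, this step is a 1,3-shift of a silyl group from carbon to oxygen.

Reading the left side: C4 carries a hydrogen, a methyl group and Si5, and Si5 carries three methyl groups of its own. C4 is joined to C9, a carbonyl carbon with O7 as its oxygen. On the other side of C9 stands a second carbonyl carbon, the one bearing the ethyl group. That ketone group is drawn alike on both sides of the arrow, and so are the ethyl group, the methyl group on C4 and the hydrogen on C4.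

Reading the right side: Si5 now sits on O7, with its three methyl groups still in place, and C4 and C9 are joined by a double bond with a defined geometry as drawn. C4 is a stereocentre on the left and has stopped being one on the right. C4 and O7 are both bonded to C9, so Si5 moves between two neighbours of the same carbon. In the drawing, C4-C9 rises to a double bond and C9-O7 drops to a single bond.

Conventions for what comes next: the level is B3LYP-D3(BJ)/def2-SVP in the gas phase and the energies are given in electronic energy, unless something else is named; a barrier is counted from the minimum at the reactant end of the path. For the bonds, by bond order is meant the Wiberg bond order in the IAO basis, by charge the IAO charge.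

Start with the two bonds at Si5, Si5-O7 and Si5-C4. In the calculation, at 2% of the stretch of the path in which the bonds change the electronic energy at B3LYP-D3(BJ)/def2-SVP in the gas phase is 14.0 kcal/mol above the minimum at the reactant end of the path, with Si5-O7 at 2.51 Å (bond order 0.08), Si5-C4 at 1.99 Å (0.74).

Where does the transition state lie? The transition state comes at 47% of the stretch of the path in which the bonds change.

How far on are the bond changes at that point? Judged by how far the bond changes have come at the transition state, 51% on average (under 40% early, over 60% late), the transition state is central; the per cent of the stretch says where it lies on the way, which is another measure.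

How high is it? The computed climb comes out as a 31.8 kcal/mol barrier in electronic energy above the minimum at the reactant end of the path at B3LYP-D3(BJ)/def2-SVP in the gas phase. Beside it stands a 29.2 kcal/mol barrier in electronic energy above the minimum at the reactant end of the path at ωB97M-V/def2-TZVP//B3LYP-D3(BJ)/def2-SVP in the gas phase.

Along the path the bonds change in one stage.

Now back to Si5, with Si5-O7 and Si5-C4 once again. At 99% of the stretch of the path in which the bonds change the electronic energy at B3LYP-D3(BJ)/def2-SVP in the gas phase is 9.9 kcal/mol above the minimum at the reactant end of the path, with Si5-O7 at 1.76 Å (bond order 0.69), Si5-C4 at 2.80 Å (0.03).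

The point at 99% of that stretch is not the path's end: its energy stands 23.6 kcal/mol above the minimum at the product end of the path. The whole step has a reaction energy in electronic energy between the minima at the two ends of the path at B3LYP-D3(BJ)/def2-SVP in the gas phase that comes to -13.7 kcal/mol.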